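`CC(=O)C(=O)[C:1]#[C:7][N:5](C)C`

Let us begin with the bonds. N5-C1 forms, and that is the only new bond of the step. C1-C7 is drawn as a triple bond in the reactant and as a double bond in the product. We write the starting material as `CC(=O)C(=O)[C:1]#[C:7][N:5](C)C`: the dimethylamino nitrogen N5 sits on C7, C7 is joined to C1, and C1 carries the chain with the two carbonyl groups. N5 is already bonded to C7, so a link from N5 to C1 closes a small ring. The product, `CC(=O)C(=O)[C:1]1=[C-:7][N+:5]1(C)C`, is drawn with a positive formal charge on N5, which now has four bonds, and a negative formal charge on C7. At the saddle point the reacting atoms N5, C7 and C1 form a ring of three atoms.

Before we put any energy on the board, we fix our convention: the level is B3LYP-D3(BJ)/def2-SVP in the gas phase and the energies are given in electronic energy, unless something else is named; a barrier is counted from the minimum at the reactant end of the path. The saddle point and the minima on both sides are optimised there; every other level we write down is a single point on those geometries.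

What do we want to know? How high is the climb to this saddle point? And how much does that number move when we keep the structures and change only the level?

We take the shifts one at a time, beginning with the level nearest in name to the geometry's own. For that one, in electronic energy in the gas phase, the change from B3LYP-D3(BJ)/def2-SVP to B3LYP/def2-SVP//B3LYP-D3(BJ)/def2-SVP raises the barrier, counted from the minimum at the reactant end of the path, by 1.9 kcal/mol. Then we go on to the next level on our list, where in electronic energy in the gas phase, the change from B3LYP-D3(BJ)/def2-SVP to M06-2X/def2-TZVP//B3LYP-D3(BJ)/def2-SVP raises the barrier, counted from the minimum at the reactant end of the path, by 1.8 kcal/mol. For the remaining one, in electronic energy in the gas phase, the change from B3LYP-D3(BJ)/def2-SVP to ωB97M-V/def2-TZVP//B3LYP-D3(BJ)/def2-SVP lowers the barrier, counted from the minimum at the reactant end of the path, by 2.2 kcal/mol.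

Now the barriers themselves, in the same order of levels across the board. The computed values stand side by side: with the saddle point and the minima on both sides kept as optimised at B3LYP-D3(BJ)/def2-SVP, the barrier in electronic energy above the minimum at the reactant end of the path in the gas phase comes to 76.6 kcal/mol at B3LYP-D3(BJ)/def2-SVP, 78.5 kcal/mol at B3LYP/def2-SVP, 78.3 kcal/mol at M06-2X/def2-TZVP and 74.4 kcal/mol at ωB97M-V/def2-TZVP.

That leaves the other end of the path, the energy of the charged ring product against the open reactant. At the geometry's own level we write a reaction energy in electronic energy between the minima at the two ends of the path at B3LYP-D3(BJ)/def2-SVP in the gas phase that comes to 46.1 kcal/mol. Next on the board comes a reaction energy in electronic energy between the minima at the two ends of the path at B3LYP/def2-SVP//B3LYP-D3(BJ)/def2-SVP in the gas phase that comes to 48.2 kcal/mol. Below it we note a reaction energy in electronic energy between the minima at the two ends of the path at M06-2X/def2-TZVP//B3LYP-D3(BJ)/def2-SVP in the gas phase that comes to 42.9 kcal/mol. The bottom line of the board holds a reaction energy in electronic energy between the minima at the two ends of the path at ωB97M-V/def2-TZVP//B3LYP-D3(BJ)/def2-SVP in the gas phase that comes to 40.9 kcal/mol.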